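`C[C:1](C)=[N+:6]=[N-:2].O=S(=O)(c1ccc(Cl)cc1)[C:5]#[N:9]`

We have two bonds to make, C1-C5 and N2-N9, in `C[C:1](C)=[N+:6]=[N-:2].O=S(=O)(c1ccc(Cl)cc1)[C:5]#[N:9]>>C[C:1]1(C)[N:6]=[N:2][N:9]=[C:5]1S(=O)(=O)c1ccc(Cl)cc1`. Nothing in the drawing is lost outright: C1-N6 drops to a single bond, and C5-N9 is drawn triple on the left and double on the right. The new ring holds five atoms, namely C1, N6, N2, N9 and C5, with both methyl groups on C1 and the sulfonyl group on C5. The step drawn here, read from left to right, is a 1,3-dipolar cycloaddition of a diazo compound to a cyano group.

At the transition state the reacting atoms form a ring of five atoms. How high does that saddle point lie? Which kind of energy do we quote for it? And from where do we count: from the separated molecules, or from the complex that they form? All the answers we write up belong to one and the same structure.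

Before any energy goes on the board, we agree on a convention: unless something else is named, barriers are counted from the separated molecules and given in electronic energy, in the gas phase, at ωB97M-V/def2-TZVP//B3LYP-D3(BJ)/def2-SVP. Under it, we start with a barrier that comes to 2.3 kcal/mol in electronic energy above the separated molecules at ωB97M-V/def2-TZVP//B3LYP-D3(BJ)/def2-SVP in the gas phase.

Now we walk along the kinds of energy, one rung at a time. The next rung carries a barrier that comes to 3.7 kcal/mol in electronic energy with zero-point energy above the separated molecules at ωB97M-V/def2-TZVP//B3LYP-D3(BJ)/def2-SVP in the gas phase. Then comes a barrier that comes to 3.1 kcal/mol in enthalpy above the separated molecules at ωB97M-V/def2-TZVP//B3LYP-D3(BJ)/def2-SVP in the gas phase. The rung after that brings a barrier that comes to 16.5 kcal/mol in free energy (harmonic, 1 atm) above the separated molecules at ωB97M-V/def2-TZVP//B3LYP-D3(BJ)/def2-SVP in the gas phase. We turn to the low modes, and here the board carries a barrier that comes to 17.5 kcal/mol in free energy (low modes after Grimme, 1 atm) above the separated molecules at ωB97M-V/def2-TZVP//B3LYP-D3(BJ)/def2-SVP in the gas phase.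

The standard state is the reference concentration at which each dissolved species is taken to stand when its free energy is counted. With that reference in place, we write a barrier that comes to 14.6 kcal/mol in free energy (harmonic, 1 M) above the separated molecules at ωB97M-V/def2-TZVP//B3LYP-D3(BJ)/def2-SVP in the gas phase. Beside it goes a barrier that comes to 15.6 kcal/mol in free energy (low modes after Grimme, 1 M) above the separated molecules at ωB97M-V/def2-TZVP//B3LYP-D3(BJ)/def2-SVP in the gas phase.

So far, every number on the board has had the separated molecules as its zero. The two molecules also form a complex, and that minimum at the reactant end of the path is a starting point of its own. From there, the climb comes out as a barrier that comes to 8.0 kcal/mol in electronic energy above the complex of the two partners at ωB97M-V/def2-TZVP//B3LYP-D3(BJ)/def2-SVP in the gas phase. Next to it we put a barrier that comes to 9.8 kcal/mol in free energy (low modes after Grimme, 1 atm) above the complex of the two partners at ωB97M-V/def2-TZVP//B3LYP-D3(BJ)/def2-SVP in the gas phase.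

How far apart do the two zeros lie? Counted from the complex of the two partners the barrier in electronic energy at B3LYP-D3(BJ)/def2-SVP in the gas phase is 9.5 kcal/mol higher than counted from the separated molecules. The depth of the complex is no sharp number here: in a double-zeta basis close partners borrow each other's basis functions, and that lowers both the complex and the transition state by a few kcal/mol against the separated molecules.

Where does the step lead? The step has a -18.5 kcal/mol reaction energy in electronic energy between the minima at the two ends of the path at B3LYP-D3(BJ)/def2-SVP in the gas phase. The path has a -24.1 kcal/mol reaction energy in electronic energy between the minima at the two ends of the path at ωB97M-V/def2-TZVP//B3LYP-D3(BJ)/def2-SVP in the gas phase.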